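What does this reaction do to the ring, and which bonds change?

Start with what is drawn around the reacting atoms: `CC[C@@:1]1(C=O)[CH2:2][C:4](=O)[O:7]1>>CC[C:1](C=O)=[CH2:2].O=[C:4]=[O:7]`.

The step drawn here, read from left to right, is a loss of carbon dioxide from a beta-lactone ([2+2] cycloreversion to an alkene).

In the reactant, C1 carries an ethyl group and an aldehyde group, and it is a stereocentre as drawn. Next to it, C2 is a methylene carbon with two hydrogens. C4 carries a carbonyl oxygen outside the ring. The four-membered ring consists of C1, C2, C4 and O7. Two bonds break: C2-C4 and C1-O7. C2-C1 rises to a double bond, and O7-C4 rises to a double bond. One product, `[CH2:2]=[C:1](C=O)CC`, is an unsaturated aldehyde whose methylene end is C2. The other, `O=[C:4]=[O:7]`, is built from C4, O7 and the carbonyl oxygen of the reactant.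

Nothing was optimised in a solvent model: the gas-phase geometries are kept, and the energy in such a model is computed on them as they are; the zero of every barrier is the reactant at its lowest located minimum; the level is B3LYP-D3(BJ)/def2-SVP throughout, and the kind of energy is electronic.

For this step a barrier of 35.3 kcal/mol in the gas phase stands beside one of 32.8 kcal/mol in a conductor-like polarizable continuum model of acetonitrile, a shift of -2.5 kcal/mol with the change of medium.

In the class as counted, 172 steps, the same change of medium shifts the barrier by -4.1 kcal/mol in the median, and by -6.8 kcal/mol to -0.6 kcal/mol in eight of ten; this step belongs to those counted and lies within that span.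

Turning to a further step of this class, to get the barrier in the conductor-like model of acetonitrile, take 4.1 kcal/mol off the one in the gas phase, the margin being 3.5 kcal/mol, the span's greatest distance from the median; the margin is on the shift alone, not on how true the continuum model is; with 3.5 kcal/mol of margin on 4.1 kcal/mol, eight cases of ten share the sign of the shift, while its size runs from -6.8 kcal/mol to -0.6 kcal/mol.

With this step's own numbers the rule reads 35.3 kcal/mol less 4.1 kcal/mol, or 31.2 kcal/mol; in the conductor-like model of acetonitrile the calculation finds 32.8 kcal/mol, so that 1.6 kcal/mol lies between the two, inside the margin; with nothing taken off the gap would be 2.5 kcal/mol.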